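Start with me at the reactant end of the path, where you have the two molecules on the left of this scheme and every bond still as drawn there: `O=S(=O)(c1ccccc1)[N:9]=[N+:8]=[N-:1].N#C/[CH:5]=[CH:6]/C#N>>N#C[C@@H:5]1[N:9](S(=O)(=O)c2ccccc2)[N:8]=[N:1][C@H:6]1C#N`. As drawn, from left to right, this step is a 1,3-dipolar cycloaddition of an azide to an alkene. What do you see on the left? You have a chain of three nitrogens, N9, N8 and N1, with N9 bonded to the sulfur of a benzenesulfonyl group, N8 carrying the formal plus charge and N1, at the free end, the formal minus charge. Then there is a carbon-carbon double bond between C5 and C6, and each of those two carbons bears one cyano group and one hydrogen. Now read the right side. What is new? N9 is bonded to C5 and N1 is bonded to C6, so a ring of five atoms closes, running C5, N9, N8, N1, C6. Two bonds form, N9-C5 and N1-C6. C5-C6 drops to a single bond, and N9-N8 drops to a single bond too. The sulfonyl group stays on N9, and the cyano groups stay on C5 and C6. You can draw all of that yourself from the structures.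

How the path runs between the two sides is open, and for that you need two conventions. The level is B3LYP-D3(BJ)/def2-SVP in the gas phase and the energies are given in electronic energy, unless something else is named; a barrier is counted from the complex of the two partners. By bond order is meant the Wiberg bond order in the IAO basis.

Keep your eye on the pairs N9 and C5, N1 and C6, which the right side joins: in the calculation, at 3% of the stretch of the path in which the bonds change the electronic energy at B3LYP-D3(BJ)/def2-SVP in the gas phase is 11.4 kcal/mol above the complex of the two partners, with N9-C5 at 2.44 Å (bond order 0.06), N1-C6 at 2.71 Å (0.04).

Where does the transition state lie? The transition state comes at 53% of the stretch of the path in which the bonds change. How high is that point? The calculation gives a 24.5 kcal/mol barrier in electronic energy above the complex of the two partners at B3LYP-D3(BJ)/def2-SVP in the gas phase. Right beside it stands a 28.0 kcal/mol barrier in electronic energy above the complex of the two partners at ωB97M-V/def2-TZVP//B3LYP-D3(BJ)/def2-SVP in the gas phase.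

How far have the two new bonds come there? The two forming bonds have made 42% of their change in bond order at the transition state, on average: by that measure (under 40% early, over 60% late) it is central; where it lies on the way, in per cent of the stretch, is another measure. Which of N9-C5 and N1-C6 has come further at that point? At the transition state, N9-C5 and N1-C6 are about equally far along. And over the whole stretch, do N9-C5 and N1-C6 change one after the other, or in company? Along the path N9-C5 and N1-C6 change together. The path has a single stage.

Turn once more to N9-C5 and N1-C6: at 76% of the stretch of the path in which the bonds change the electronic energy at B3LYP-D3(BJ)/def2-SVP in the gas phase is 16.7 kcal/mol above the complex of the two partners, with N9-C5 at 1.75 Å (bond order 0.70), N1-C6 at 1.87 Å (0.69). At 76% of that stretch the path is not yet at its end: the energy there lies 21.6 kcal/mol above the minimum at the product end of the path. The step has a -4.9 kcal/mol reaction energy in electronic energy between the minima at the two ends of the path at B3LYP-D3(BJ)/def2-SVP in the gas phase.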